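Note to self, reading the drawing first: `CC(C)O[C:5]1=[CH:7][C@H:1]2O[C@@H:9]1[CH:2]=[CH:8]2>>CC(C)O[C:5]#[CH:7].o1[cH:1][cH:8][cH:2][cH:9]1`. On the left the isopropoxy group sits on C5 through its oxygen, and C5 is doubly bonded to C7, which carries one hydrogen. C7 is joined to C1, and C5 is joined to C9. C1 and C9 are the two bridgeheads: each holds one hydrogen, and both are bonded to the bridging oxygen. The other double bond, C8-C2, links them by a second route, with C8 on C1 and C2 on C9. The reactant is a six-membered carbon ring spanned by one oxygen. Two bonds break, C1-C7 and C9-C5, and none forms as drawn. On the right C5-C7 is a triple bond with the isopropoxy group still on C5, and C1, C8, C2, C9 and the oxygen make up the furan ring. As drawn, from left to right, this step is a retro-Diels-Alder loss of an alkyne from a 7-oxanorbornadiene to a furan.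

How high is the saddle point for this loss of the alkyne? How far does that height move from one kind of energy to the next? And where does the count start?

First the convention: barriers are counted from the reactant at its lowest located minimum; unless something else is named they are given in electronic energy, in the gas phase, at ωB97M-V/def2-TZVP//B3LYP-D3(BJ)/def2-SVP. For the bare electronic energy the calculation gives a barrier of 48.6 kcal/mol in electronic energy above the reactant at its lowest located minimum at ωB97M-V/def2-TZVP//B3LYP-D3(BJ)/def2-SVP in the gas phase. Next in line is zero-point energy, and the step shows a barrier of 45.6 kcal/mol in electronic energy with zero-point energy above the reactant at its lowest located minimum at ωB97M-V/def2-TZVP//B3LYP-D3(BJ)/def2-SVP in the gas phase. As a shift, going from electronic energy to electronic energy with zero-point energy at B3LYP-D3(BJ)/def2-SVP in the gas phase lowers the barrier, counted from the reactant at its lowest located minimum, by 2.9 kcal/mol. Enthalpy brings a barrier of 46.3 kcal/mol in enthalpy above the reactant at its lowest located minimum at ωB97M-V/def2-TZVP//B3LYP-D3(BJ)/def2-SVP in the gas phase. As a shift, going from electronic energy to enthalpy at B3LYP-D3(BJ)/def2-SVP in the gas phase lowers the barrier, counted from the reactant at its lowest located minimum, by 2.3 kcal/mol. Now free energy with harmonic modes, where the step has a barrier of 44.7 kcal/mol in free energy (harmonic, 1 atm) above the reactant at its lowest located minimum at ωB97M-V/def2-TZVP//B3LYP-D3(BJ)/def2-SVP in the gas phase. Going from electronic energy to free energy (harmonic, 1 atm) at B3LYP-D3(BJ)/def2-SVP in the gas phase lowers the barrier, counted from the reactant at its lowest located minimum, by 3.8 kcal/mol. The low modes get their own treatment in a barrier of 44.9 kcal/mol in free energy (low modes after Grimme, 1 atm) above the reactant at its lowest located minimum at ωB97M-V/def2-TZVP//B3LYP-D3(BJ)/def2-SVP in the gas phase. Going from electronic energy to free energy (low modes after Grimme, 1 atm) at B3LYP-D3(BJ)/def2-SVP in the gas phase lowers the barrier, counted from the reactant at its lowest located minimum, by 3.6 kcal/mol.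

A standard state is the reference pressure or concentration to which the free energy of every species is referred. Switching the reference, the harmonic treatment comes to a barrier of 44.7 kcal/mol in free energy (harmonic, 1 M) above the reactant at its lowest located minimum at ωB97M-V/def2-TZVP//B3LYP-D3(BJ)/def2-SVP in the gas phase. The low-mode treatment comes to a barrier of 44.9 kcal/mol in free energy (low modes after Grimme, 1 M) above the reactant at its lowest located minimum at ωB97M-V/def2-TZVP//B3LYP-D3(BJ)/def2-SVP in the gas phase.

Now the starting point. Everything so far counts from the reactant at its lowest located minimum, and the path itself begins at a minimum of its own. Counted from that end of the path, the step has a barrier of 45.5 kcal/mol in electronic energy above the minimum at the reactant end of the path at ωB97M-V/def2-TZVP//B3LYP-D3(BJ)/def2-SVP in the gas phase.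

Then where the step leads. The step carries a 14.0 kcal/mol reaction energy in electronic energy between the minima at the two ends of the path at B3LYP-D3(BJ)/def2-SVP in the gas phase. It also carries a 17.4 kcal/mol reaction energy in electronic energy between the minima at the two ends of the path at ωB97M-V/def2-TZVP//B3LYP-D3(BJ)/def2-SVP in the gas phase.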